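A: Take the reacting atoms in `Cc1ccc(NC(=O)Nc2ccc(Cl)c(C(F)(F)F)c2)[c:9]c1OC[CH:3]=[CH2:8]>>Cc1ccc(NC(=O)Nc2ccc(Cl)c(C(F)(F)F)c2)[c:9]2c1OC[C@@H:3]2[CH2:8]`. C9 is a ring carbon with an open valence, and it sits between the carbon bearing the urea nitrogen and the carbon bearing the allyloxy oxygen. C3 is the internal alkene carbon, bonded to the methylene group next to that oxygen and to the terminal C8.

B: Which bonds change?

A: C3-C9 forms, and C8-C3 turns into a single bond.

A: As drawn, the step is a five-membered ring closure by an aryl radical on an allyl group.

B: What would one expect from the structures alone?

A: The forecaster reasoned that the aryl radical would be very reactive. It expected a strongly exothermic step, since a strong carbon-carbon sigma bond would replace a weak alkene pi bond. The forecaster concluded that the transition state should be early, with the forming bond long. It thought the tether would shorten that bond somewhat. The forecaster reasoned that freezing the allyl chain rotors would add an entropy cost to the electronic barrier.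

B: Now the transition state. How far apart are the two reacting carbons?

A: The optimised structure has a C3-C9 distance of 2.33 Å at the saddle, with C8-C3 measuring 1.34 Å in the transition state. The guess of 2.33 Å for C3-C9 proved right to the printed digit. Set beside these, the alkene of the reactant shows C8-C3 at 1.32 Å at the start of the path.

B: How high does the barrier lie?

A: Counting starts at the starting minimum, with gas-phase free energy (low modes after Grimme, 298 K, 1 atm). Both geometries and energies were computed with a neural network potential named OrbMol v2. The ring closure needs a barrier of 4.1 kcal/mol. The blind forecast of 6.5 kcal/mol for the barrier was 2.4 kcal/mol too high. One starting conformer stands behind the barrier.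

B: Where does the step end?

A: The closed ring has C3-C9 measuring 1.51 Å at the path's end, with C8-C3 measuring 1.49 Å in the path's last minimum. The step closes with a -33.8 kcal/mol reaction energy, between the minima at either end. The potential was fitted to ωB97M-V with def2-TZVPD.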